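`C[B:5](C)[O:1][CH:6]=[CH2:3].CCC[CH:8]=[O:9]`

C3-C8 and B5-O9 have to form, and O1-B5 has to break, in `C[B:5](C)[O:1][CH:6]=[CH2:3].CCC[CH:8]=[O:9]>>CCC[C@@H:8]([CH2:3][CH:6]=[O:1])[O:9][B:5](C)C`.

As drawn, from left to right, this step is an aldol addition of a boron enolate to an aldehyde over a ring of six in which boron passes from the enolate's oxygen to the aldehyde's.

What stands on the left? The enolate `[CH2:3]=[CH:6][O:1][B:5](C)C` is the dimethylboron enolate of acetaldehyde: O1 stands between B5 and C6, and C6 carries a double bond to the methylene end C3. B5 bears two methyl groups. The aldehyde `CCC[CH:8]=[O:9]` is butanal, with its double bond between C8 and O9 and a propyl chain on C8.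

What stands on the right? One molecule, `CCC[C@@H:8]([CH2:3][CH:6]=[O:1])[O:9][B:5](C)C`, an aldehyde whose carbonyl carbon is C6, with C3 as a methylene link between C6 and C8. C8 carries four different groups and is drawn with one configuration.

Which bonds are new, and which are gone? C3-C8 forms, joining the methylene end of the enolate to the carbonyl carbon of butanal. B5-O9 forms as well, and O1-B5 breaks. C3-C6 drops to a single bond, O9-C8 drops to a single bond, and C6-O1 rises to a double bond.

Which oxygen ends where? The oxygen of the new aldehyde group is O1, the one that came in on the enolate. The oxygen on B5 is O9, the one that came in on butanal.

The two reaction energies told here are taken between the separate, relaxed molecules of the two sides, as the product side's energy less the reactant side's; the class is one in which two molecules become one; the geometries, the harmonic frequencies and the energies all come from one level, B3LYP-D3(BJ)/def2-SVP in the gas phase.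

For this step the calculation gives a reaction energy of -27.7 kcal/mol in electronic energy and of -24.3 kcal/mol with zero-point energy: its correction is +3.4 kcal/mol.

The correction is a change in zero-point energy, the energy that every vibration keeps even at absolute zero: two molecules end as one, so free motion has turned into further vibrations, and the product side holds more zero-point energy.

Over all 22,029 computed steps in which two molecules become one, whatever their class, none larger than 28 non-hydrogen atoms, the middle one of the corrections is +4.5 kcal/mol; four in five stay between +3.4 kcal/mol and +5.6 kcal/mol; where no class is known, add 4.5 kcal/mol to the electronic reaction energy and keep a margin of 1.1 kcal/mol. That margin comes from the classes counted, most of them cycloadditions, and holds less often outside them.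

In this one class 54 steps are counted: median correction +4.2 kcal/mol, four fifths of them between +3.5 kcal/mol and +4.8 kcal/mol; the step told here stands under that range.

To estimate the reaction energy with zero-point energy of a further step of this class, add 4.2 kcal/mol to its electronic reaction energy and allow 0.7 kcal/mol (how far that range reaches from its median); neither margin says how accurate a reaction energy is at this level: each measures the spread of the correction.

This step by the coarser rule: -23.2 kcal/mol, against -24.3 kcal/mol from the calculation, a gap of 1.1 kcal/mol, inside that rule's margin of 1.1 kcal/mol.

By the class's median, -27.7 kcal/mol plus 4.2 kcal/mol, the estimate for this step is -23.5 kcal/mol: a gap of 0.8 kcal/mol to the computed -24.3 kcal/mol, outside the class's margin of 0.7 kcal/mol; of the two the class's rule lands nearer.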